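`N#CC[N:7]=[N+:3]=[N-:1].CO[C:4]#[CH:9]`

Two bonds have to be made, N7-C9 and N1-C4, and no bond has to be broken outright: `N#CC[N:7]=[N+:3]=[N-:1].CO[C:4]#[CH:9]>>CO[c:4]1[n:1][n:3][n:7](CC#N)[cH:9]1`. The step drawn here, read from left to right, is a 1,3-dipolar cycloaddition of an azide to an alkyne. The azide is `N#CC[N:7]=[N+:3]=[N-:1]`, a chain of three nitrogen atoms, N7, N3 and N1. N7 is its substituted end and carries a cyanomethyl group, a methylene joined to a cyano group; N3, in the middle, bears the formal positive charge, and N1, the free end, bears the formal negative charge. The alkyne is `[CH:9]#[C:4]OC`, with C4 and C9 joined by the triple bond. C4 carries a methoxy group through its oxygen, and C9, the terminal carbon, carries one hydrogen. N7 of the azide meets C9 of the alkyne, and N1 meets C4. In the drawn product `CO[c:4]1[cH:9][n:7](CC#N)[n:3][n:1]1` these two new bonds close a five-membered ring of N1, N3, N7, C9 and C4, a triazole with no formal charges. C9-C4, drawn triple in the alkyne, is a ring bond there, and so are N7-N3 and N3-N1, drawn double in the azide. Both barriers count from the separated molecules, at B3LYP-D3(BJ)/def2-SVP in the gas phase, with geometries and harmonic frequencies of that level; in this class two molecules meet at the saddle point. The energy that vibrations keep at absolute zero, the zero-point energy, differs between starting point and saddle point: that difference is added to the electronic barrier. A correction of +0.7 kcal/mol leads from this step's barrier of 14.6 kcal/mol in electronic energy to 15.3 kcal/mol with zero-point energy. Over 177 counted steps of the class: a median correction of +0.7 kcal/mol, +0.5 kcal/mol to +0.9 kcal/mol for four in five; this step's correction lies inside that range. To estimate a further step of this class, add 0.7 kcal/mol to its electronic barrier and expect to be within 0.2 kcal/mol, as for at least four in five counted steps. Applied here the rule yields 15.3 kcal/mol, the calculation 15.3 kcal/mol; that leaves 0.0 kcal/mol, which is inside the margin.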